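Which bonds have to be made and broken in `N[NH:9][CH2:1][CH2:4][CH:5]=O>>[CH2:4]=[CH2:1].N[NH:9][CH:5]=O`, and what barrier does the step carry in two kinds of calculation? A carbon-nitrogen bond forms, a carbon-carbon bond breaks, a carbon-nitrogen bond breaks and a carbon-carbon single bond becomes a double bond: this step and the other members of its class, steps that start from one molecule, taken from two public data sets and computed anew, share this pattern of bonds. The class takes in which changing bonds share an atom and leaves out all else in a structure; in size the members go up to 10 non-hydrogen atoms. N9-C5 has to be made, and C4-C5 and C1-N9 have to be broken. The one reactant, `N[NH:9][CH2:1][CH2:4][CH:5]=O`, is an open-chain aldehyde with a hydrazine group at the other end of its chain. C5 is the aldehyde carbon: it bears one hydrogen and a doubly bonded oxygen, and its bond to carbon runs to C4. C4 and C1 are methylene carbons, each with two hydrogens, joined to each other by a single bond. C1 is bonded to N9, which bears one hydrogen and an amino group. N9 and C5 stand at the two ends of the stretch N9, C1, C4, C5, and in the reactant no bond links them. At the saddle point these four reacting atoms form a ring of four atoms. The chain comes apart into two molecules. In the ethene `[CH2:4]=[CH2:1]`, C1-C4 has risen to a double bond, and C1 and C4 each bear two hydrogens. The formic hydrazide `N[NH:9][CH:5]=O` has the new bond N9-C5, which puts C5, with its hydrogen and oxygen, on N9 in the place of C1. Electronic energies in the gas phase, barriers from the minimum at the reactant end of the path; both levels on geometries from B3LYP-D3(BJ)/def2-SVP. 53.1 kcal/mol at B3LYP-D3(BJ)/def2-SVP, 57.6 kcal/mol at ωB97M-V/def2-TZVP: this step's barrier moves by +4.5 kcal/mol between the two. Among the 419 steps of its class computed alike the median move is +3.8 kcal/mol; between +0.7 kcal/mol and +7.7 kcal/mol lie eight of ten: this step lies inside that span. The class's median move, +3.8 kcal/mol, is smaller than the allowance, so it is the allowance that counts; take the barrier at B3LYP-D3(BJ)/def2-SVP of a next step computed alike and add the median of its class; the barrier at ωB97M-V/def2-TZVP should lie within 3.9 kcal/mol of that: in the class itself that held for eight of ten or more of the steps. With nothing added this step's barriers at B3LYP-D3(BJ)/def2-SVP and at ωB97M-V/def2-TZVP lie 4.5 kcal/mol apart; with the median added the sum reads 56.9 kcal/mol and misses by 0.7 kcal/mol: within the allowance. This step is one of the 419 steps counted.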